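`C[N+:9](=[CH2:5])[CH2-:3].COC(=O)OC[C:1]#[CH:4]>>COC(=O)OC[C:1]1=[CH:4][CH2:5][N:9](C)[CH2:3]1`

`C[N+:9](=[CH2:5])[CH2-:3].c1cc(C[C:1]#[CH:4])co1>>C[N:9]1[CH2:5][CH:4]=[C:1](Cc2ccoc2)[CH2:3]1`

The two reactions shown share their class: either one, taken from left to right as drawn, is a 1,3-dipolar cycloaddition of an azomethine ylide to an alkyne.

The single change between the two structures lies in the alkyne on the left-hand side: the methoxycarbonyloxy member carries a methoxycarbonyloxy group where the 3-furyl member carries a 3-furyl group. In each member the left-hand side holds two separate molecules. One is the azomethine ylide, with a positive charge on N9, a negative charge on C3 and a double bond C5-N9. The other is a terminal alkyne with a triple bond C4-C1; C4 bears hydrogen and C1 bears a methylene carbon. The right-hand side holds one molecule free of formal charges, with a five-membered ring of C1, C4, C5, N9 and C3. In both reactions the right-hand side has two bonds that the left-hand side lacks, C5-C4 and C3-C1. No bond is gone altogether: C5-N9 drops to a single bond, and C4-C1 drops to a double bond, the one in the ring. On both sides the changed group is bonded to the methylene carbon, through an oxygen atom in the methoxycarbonyloxy member and through a carbon atom of the furan ring in the 3-furyl member. It stands one atom away from C1, beyond that methylene carbon.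

Structures are not part of the comparison: reactants and products are the gas-phase ones in both media; the level B3LYP-D3(BJ)/def2-SVP and electronic energy are common to the four reaction energies; one definition serves both members: right-hand side less left-hand side, taken between the separate, relaxed molecules of the two sides; lower means more negative or less positive, and a lower member is named only where the two differ by more than 1.0 kcal/mol.

In the gas phase the methoxycarbonyloxy member shows a reaction energy of -89.2 kcal/mol, the 3-furyl member one of -87.5 kcal/mol: the methoxycarbonyloxy member is lower in reaction energy by 1.7 kcal/mol.

Taken in a conductor-like polarizable continuum model of toluene, the reaction energy is -87.1 kcal/mol in the methoxycarbonyloxy member's case and -85.2 kcal/mol in the 3-furyl member's: the methoxycarbonyloxy member is lower in reaction energy by 1.9 kcal/mol.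

On paper, the 3-furyl member's reaction forwards and the methoxycarbonyloxy member's backwards add up to an exchange, whose energy is the 3-furyl member's reaction energy less the methoxycarbonyloxy member's.

From the gas phase to the conductor-like model of toluene, +2.1 kcal/mol is the shift of the methoxycarbonyloxy member's reaction energy and +2.3 kcal/mol that of the 3-furyl member's: the difference goes from +1.7 kcal/mol to +1.9 kcal/mol, a change of 0.2 kcal/mol.

In this class, where 545 pairs of 374 reactions are counted, this change of medium shifts a reaction energy by 2.3 kcal/mol and the difference within a pair by 0.4 kcal/mol, median sizes; in eight pairs out of ten the difference changes by at most 0.8 kcal/mol; a lower member can be named in the gas phase in 468 pairs: in the conductor-like model of toluene the same member is lower in 462, the other in none, and the call is too close in 6; this pair is part of that count.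

In the case of one more pair from this class, estimate the difference in the conductor-like model of toluene by the one in the gas phase; eight times out of ten the two lie within 0.8 kcal/mol; of the 468 ranked pairs the ranking survives in 462; one reaction energy alone shifts by 2.3 kcal/mol in the median, at least double the 0.4 kcal/mol of a difference; agreement between the two settings is counted; the accuracy of the continuum model is a separate matter.

Held against that rule, this pair's difference changes by 0.2 kcal/mol, within the rule's 0.8 kcal/mol; the methoxycarbonyloxy member stays the lower member, in the gas phase and in the conductor-like model of toluene.

How often such an estimate holds was counted on some computed cases of the class; for further cases it may hold less often.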